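In `C/[N:9]=[C:3](C)/[CH:1]=[C:2](/F)[CH3:5]>>C[NH:9]/[C:3](C)=[CH:1]\[C:2](F)=[CH2:5]`, H5 is one of three hydrogens on the methyl carbon C5, which is attached to C2. C2 also bears a fluorine atom and is double-bonded to C1, which carries one hydrogen. C1 is joined to the imine carbon C3, which bears a methyl group, and C3 is double-bonded to N9, which bears another methyl group. The step drawn here, read from left to right, is a [1,5] sigmatropic shift of hydrogen from a methyl group, cis to the imine carbon and facing the lone pair of nitrogen, to the nitrogen of a 1-azadiene, giving a dienamine. H5-C5 breaks and H5-N9 forms. C3-N9 drops to a single bond, C1-C3 rises to a double bond, C2-C1 drops to a single bond and C5-C2 rises to a double bond. In the dienamine `[CH2:5]=[C:2](F)/[CH:1]=[C:3](/C)[NH:9]C`, N9 now bears the former H5 as well as its methyl group, and C5 is a methylene end. Gas phase, electronic energies, barriers from the reactant at its lowest located minimum; the geometries come from B3LYP-D3(BJ)/def2-SVP. This step's barrier reads 22.9 kcal/mol at B3LYP/def2-SVP and 22.3 kcal/mol at B3LYP-D3(BJ)/def2-SVP, a move by -0.6 kcal/mol. That move has a median of -0.7 kcal/mol in its class (193 steps computed alike) and runs from -1.4 kcal/mol to -0.4 kcal/mol in eight of ten: this step lies inside that span. The B3LYP-D3(BJ)/def2-SVP barrier of a next step computed alike is estimated from its B3LYP/def2-SVP barrier by adding the class's median, and 0.7 kcal/mol is the allowance: for eight of ten or more of the counted steps the allowance was enough. The bare distance between this step's two barriers is 0.6 kcal/mol; the sum with the median, 22.2 kcal/mol, is 0.1 kcal/mol off, within the allowance. This step belongs to the 193 steps counted.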